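`C[CH:8]=[N+:3]=[N-:5].CCN(C)[C:4]#[N:1]>>CCN(C)[C:4]1=[N:1][N:5]=[N:3][C@H:8]1C`

`C[CH:8]=[N+:3]=[N-:5].CN(c1ccccc1)[C:4]#[N:1]>>CN(c1ccccc1)[C:4]1=[N:1][N:5]=[N:3][C@H:8]1C`

The pair shown is made of two reactions of a single class: each time, from left to right as drawn, a 1,3-dipolar cycloaddition of a diazo compound to a cyano group.

Both members start from one and the same diazo compound: its chain runs C8, N3, N5, with a methyl group and a hydrogen on C8, a formal positive charge on N3 and a formal negative charge on N5. The second molecule on the left-hand side holds, in each member, a cyano group, C4 triple-bonded to N1, with C4 attached to an amine nitrogen that bears a methyl group. The right-hand side of each reaction is one molecule with a ring of five atoms, running C4, N1, N5, N3, C8. Two bonds form in both members, C8-C4 and N5-N1. C8-N3 drops to a single bond, C4-N1 is a double bond on the right-hand side, and the formal charges on N3 and N5 are gone. The two reactions differ in one group on the amine nitrogen: an ethyl group in the ethyl member, a phenyl group in the phenyl member. That group stands on no atom whose bonds change and is bonded to none. On each side the amine nitrogen stands between the group and C4.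

Two reaction energies within 1.0 kcal/mol of each other are too close to call; otherwise the more negative one is named as the lower; the same structures, those optimised in the gas phase, are used in both media; right-hand side less left-hand side, taken between the separate, relaxed molecules of the two sides: that is either member's reaction energy; the level B3LYP-D3(BJ)/def2-SVP and electronic energy are common to the four reaction energies.

The ethyl member's reaction energy in the gas phase amounts to -25.6 kcal/mol, the phenyl member's to -23.3 kcal/mol: a difference of 2.3 kcal/mol, and the ethyl member lies lower.

In a conductor-like polarizable continuum model of acetonitrile, -27.7 kcal/mol is computed as the reaction energy of the ethyl member, -25.1 kcal/mol as that of the phenyl member: a difference of 2.6 kcal/mol, and the ethyl member lies lower.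

The difference, the phenyl member's reaction energy less the ethyl member's, is itself a reaction energy: that of a formal exchange, the phenyl member's reaction run forwards and the ethyl member's run backwards.

Between the gas phase and the conductor-like model of acetonitrile the shifts in reaction energy are -2.1 kcal/mol for the ethyl member, -1.8 kcal/mol for the phenyl member; that takes the difference from +2.3 kcal/mol to +2.6 kcal/mol: a change of 0.3 kcal/mol.

For 50 counted pairs from 40 reactions of the class, 1.0 kcal/mol is the median size of a difference's change, 1.5 kcal/mol that of a reaction energy's shift; in eight pairs out of ten the change is 2.4 kcal/mol or less; for the 41 pairs that can be ranked in the gas phase, the ranking in the conductor-like model of acetonitrile is the same in 29, reversed in 1 and too close to call in 11; this pair was itself counted for the class.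

Given a further pair from this class, estimate the difference in the conductor-like model of acetonitrile by the one in the gas phase; eight times out of ten the two lie within 2.4 kcal/mol; the lower member stays the lower in 29 of 41 pairs that can be ranked; one reaction energy alone shifts by 1.5 kcal/mol in the median, more than the 1.0 kcal/mol of a difference but short of double; agreement between the two settings is counted; the accuracy of the continuum model is a separate matter.

Held against that rule, this pair's difference changes by 0.3 kcal/mol, within the rule's 2.4 kcal/mol; and the ethyl member keeps the lower reaction energy from the gas phase to the conductor-like model of acetonitrile.

How often such an estimate holds was counted on some computed cases of the class; for further cases it may hold less often.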